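`C[CH:8]=[N+:6]=[N-:3].CC[C:9]#[C:4]C>>CC[C:9]1=[C:4](C)[N:3]=[N:6][C@H:8]1C`

`C[CH:8]=[N+:6]=[N-:3].C[C:4]#[C:9]CO>>C[C@@H:8]1[N:6]=[N:3][C:4](C)=[C:9]1CO`

The two reactions shown share their class: either one, taken from left to right as drawn, is a 1,3-dipolar cycloaddition of a diazo compound to an alkyne.

The single change between the two structures is the group on C9: an ethyl group in the ethyl member, a hydroxymethyl group in the hydroxymethyl member. Each left-hand side holds two molecules. One is the same diazo compound in both members, with C8 bearing a methyl group and a hydrogen and doubly bonded to N6, and with N3 at the end of the chain. The other is an alkyne with the triple bond C9-C4 and a methyl group on C4. Each right-hand side holds one molecule, a five-membered ring of C8, C9, C4, N3 and N6. Two bonds are new there, C8-C9 and N3-C4. No bond between labelled atoms is gone entirely: C8-N6 drops to a single bond, C9-C4 drops to a double bond, and the formal charges on N6 and N3 are gone. On both sides the changed group stands directly on C9, an atom whose bonds change.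

Both reaction energies are defined alike: the difference between the separate, relaxed molecules of the two sides, with the left-hand side subtracted; structures are not part of the comparison: reactants and products are those optimised at B3LYP-D3(BJ)/def2-SVP for both levels; which member has the lower, that is the more negative, reaction energy is said only for differences above 1.0 kcal/mol; only the level changes; the reaction energies stay electronic and in the gas phase.

The ethyl member has a reaction energy of -47.3 kcal/mol at B3LYP/def2-SVP, the hydroxymethyl member one of -49.3 kcal/mol; the difference comes to 2.0 kcal/mol, and the lower value belongs to the hydroxymethyl member.

The reaction energies at B3LYP-D3(BJ)/def2-SVP are -54.9 kcal/mol (the ethyl member) and -56.7 kcal/mol (the hydroxymethyl member): the hydroxymethyl member is lower in reaction energy by 1.8 kcal/mol.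

The hydroxymethyl member's reaction energy less the ethyl member's equals the energy of an exchange on paper, in which the hydroxymethyl member's reaction runs forwards and the ethyl member's backwards.

As the level changes, the ethyl member's reaction energy shifts by -7.6 kcal/mol, the hydroxymethyl member's by -7.4 kcal/mol: the difference goes from -2.0 kcal/mol to -1.8 kcal/mol, a change of 0.2 kcal/mol.

Within the class (566 counted pairs from 491 reactions), the median shift of a reaction energy is 6.8 kcal/mol in size, the median change of a difference 0.8 kcal/mol; eight in ten differences change by 1.6 kcal/mol or less; ranking is possible at B3LYP/def2-SVP for 415 pairs: at B3LYP-D3(BJ)/def2-SVP the ranking comes out the same in 372, opposite in 7, too close to call in 36; this pair was itself counted for the class.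

If a pair is a new one of this class, carry the difference at B3LYP/def2-SVP over unchanged; eight times out of ten the difference at B3LYP-D3(BJ)/def2-SVP lies within 1.6 kcal/mol of that; the ranking is kept in 372 of 415 ranked pairs; single reaction energies are shifted at least twice as much, 6.8 kcal/mol against 0.8 kcal/mol in the median; what is measured is the change of level, not the error of either level.

Carried over unchanged, this pair's difference would be off by 0.2 kcal/mol, within the 1.6 kcal/mol allowed; at B3LYP/def2-SVP as at B3LYP-D3(BJ)/def2-SVP, the lower reaction energy belongs to the hydroxymethyl member.

How often such an estimate holds was counted on some computed cases of the class; for further cases it may hold less often.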